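The reaction as drawn is `c1c([C@@H:6](c2c3c(ccc2)cccc3)CC)nc[nH]1.O=C1[N:7]([O:4])C(c2c1cccc2)=O>>c1(c2ccccc2ccc1)[C:6](c1nc[nH]c1)CC.c12c(cccc1)C([N:7](C2=O)[OH:4])=O`. What can be read off it? On the left, C6 carries an ethyl group, a naphthyl ring, an imidazole ring and H6, and O4 sits on N7 of the phthalimide oxyl. On the right, C6 has lost H6 and O4 bears it: C6-H6 breaks and H6-O4 forms. In kind, the step is a hydrogen atom transfer to the phthalimide N-oxyl radical.

What can be said with no calculation at hand? The forecaster was given the structures, the bonds that change, the method and the questions, and no number. It reasoned that the radical at C6 would be delocalised into both rings, which would weaken the bond to H6. The forecaster thought that the bond formed at O4 should be fairly strong. That driving force should lower the barrier. A polar transition state should lower it too, with the rings expected to stabilise a partial positive charge on C6. The forecaster reasoned that the peri hydrogen of the naphthyl ring would hinder the rings from turning coplanar. It judged that much of the radical stabilisation would be missing at the transition state. It also assumed that the two partners would be bound to each other and that part of that binding would be given up at the saddle point. The forecaster concluded that the barrier would be somewhat above what the driving force alone would suggest. The forecaster pictured H6 close to the centre between C6 and O4. The forming bond should be stretched further relative to its normal length than the breaking bond relative to its own.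

How high is the climb, then, and on what scale? For what follows, barriers count from the complex of both partners, in gas-phase electronic energy. Both energies and geometries stem from the neural network potential OrbMol v2. The potential imitates ωB97M-V/def2-TZVPD. Every electronic energy includes a correction from a small network taught on like steps at the potential's target DFT level. The step carries a 20.9 kcal/mol barrier. The blind guess of 11.0 kcal/mol for the barrier proved 9.9 kcal/mol too low. The balance of the step is an energy change of -1.5 kcal/mol between the path's two minima, the products staying together as one complex. A single conformer and arrangement of the partners was followed, and a lower one may exist.

What of N7-O4, drawn as a single bond on both sides? The computed structures give N7-O4 of length 1.25 Å at the reactant end, N7-O4 at 1.31 Å at the transition state and N7-O4 at 1.36 Å in the path's last minimum.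

Now the bond that breaks: how far is C6-H6 stretched? The optimised structures have C6-H6 measuring 1.09 Å at the reactant end of the path and C6-H6 at 1.29 Å in the transition state. The forecast of 1.28 Å for C6-H6 came out 0.01 Å too short. And the bond that forms? The computation finds H6-O4 measuring 0.97 Å at the path's end and H6-O4 at 1.30 Å at the saddle. The forecast of 1.24 Å for H6-O4 was 0.06 Å too short. Zero-point energy is not part of the electronic energies, and a hydrogen moves in this step.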